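`c1cc(-c2ccncc2)cc([C:9]2=[CH:10][C:1](=[O:8])[C:6](=[O:2])[O:4]2)c1>>c1cc(-c2ccncc2)cc([C:9]([CH:10]=[C:1]=[O:8])=[O:4])c1.[C-:6]#[O+:2]`

`CCOc1cccc([C:9]2=[CH:10][C:1](=[O:8])[C:6](=[O:2])[O:4]2)c1>>CCOc1cccc([C:9]([CH:10]=[C:1]=[O:8])=[O:4])c1.[C-:6]#[O+:2]`

The two reactions shown share their class: either one, taken from left to right as drawn, is a loss of carbon monoxide from a furan-2,3-dione to an alpha-oxoketene.

The 4-pyridyl member and the ethoxy member share one reacting core: the left-hand side of each is a single molecule with a five-membered ring of O4, C6, C1, C10 and C9. In this ring, C6 carries the carbonyl oxygen O2, C1 carries the carbonyl oxygen O8, C10 bears one hydrogen, and C9 carries a benzene ring. The right-hand side of each holds two molecules: the alpha-oxoketene, with C9 as a ketone carbon and C1 as a ketene carbon, and carbon monoxide, made up of C6 and O2. O4-C6 breaks and C6-C1 breaks. The right-hand side has no bond between atoms that are unbonded on the left-hand side. Among the atoms that stay bonded, O4-C9 rises to a double bond, C1-C10 rises to a double bond, and C10-C9 drops to a single bond. C6-O2, a double bond on the left-hand side, is drawn as a triple bond with formal charges on the right-hand side. The one group that is changed is a substituent on the benzene ring: a 4-pyridyl group, joined through a ring carbon, in the 4-pyridyl member, and an ethoxy group, joined through its oxygen, in the ethoxy member. On both sides it stands on the benzene carbon meta to the carbon bonded to C9, further off from the atoms whose bonds change.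

Reaction energies are ranked with their signs, the more negative being the lower, and not ranked at 1.0 kcal/mol or less apart; the same structures, those optimised at B3LYP-D3(BJ)/def2-SVP, are used at both levels; one definition serves both members: right-hand side less left-hand side, taken between the separate, relaxed molecules of the two sides; the reaction energies compared are electronic ones, for the gas phase.

For the reaction energy at B3LYP-D3(BJ)/def2-SVP the calculation returns 22.0 kcal/mol for the 4-pyridyl member and 23.8 kcal/mol for the ethoxy member; the difference comes to 1.8 kcal/mol, and the lower value belongs to the 4-pyridyl member.

At ωB97M-V/def2-TZVP the reaction energy of the 4-pyridyl member is 14.0 kcal/mol and that of the ethoxy member 16.0 kcal/mol: a difference of 2.0 kcal/mol, and the 4-pyridyl member lies lower.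

The difference, the ethoxy member's reaction energy less the 4-pyridyl member's, is what a formal exchange would cost or give: the ethoxy member's reaction forwards together with the 4-pyridyl member's backwards.

On going from B3LYP-D3(BJ)/def2-SVP to ωB97M-V/def2-TZVP the reaction energy of the 4-pyridyl member shifts by -8.0 kcal/mol, the one of the ethoxy member by -7.8 kcal/mol; the difference between the two changes by 0.2 kcal/mol, from +1.8 kcal/mol to +2.0 kcal/mol.

In this class, where 391 pairs of 284 reactions are counted, this change of level shifts a reaction energy by 8.0 kcal/mol and the difference within a pair by 0.5 kcal/mol, median sizes; in eight pairs out of ten the difference changes by at most 1.8 kcal/mol; for the 231 pairs that can be ranked at B3LYP-D3(BJ)/def2-SVP, the ranking at ωB97M-V/def2-TZVP is the same in 204, reversed in none and too close to call in 27; this pair was itself counted for the class.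

For one more pair from the class, carry the difference at B3LYP-D3(BJ)/def2-SVP over unchanged; eight times out of ten the difference at ωB97M-V/def2-TZVP lies within 1.8 kcal/mol of that; the ranking is kept in 204 of 231 ranked pairs; single reaction energies are shifted at least twice as much, 8.0 kcal/mol against 0.5 kcal/mol in the median; what is measured is the change of level, not the error of either level.

This pair's own difference changes by 0.2 kcal/mol between the two settings, within the rule's 1.8 kcal/mol; and the 4-pyridyl member keeps the lower reaction energy from B3LYP-D3(BJ)/def2-SVP to ωB97M-V/def2-TZVP.

How often such an estimate holds was counted on some computed cases of the class; for further cases it may hold less often.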